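In `CO[C:4](OC)=[C:9]=O.C[C:2]#[CH:5]>>CO[C:4]1(OC)[C:9](=O)[CH:5]=[C:2]1C` the bonds to make are C4-C2 and C9-C5, each joining a carbon of one molecule to a carbon of the other. The step drawn here, read from left to right, is a [2+2] cycloaddition of a ketene with an alkyne to a cyclobutenone.

Nothing drawn breaks outright: the two multiple bonds between the reacting carbons each give up one bond. C4-C9 drops to a single bond, and C5-C2 goes from a triple bond to a double bond. No atom leaves and no hydrogen changes place, so every atom of the two starting molecules reappears in the one product.

The ketene, `CO[C:4](=[C:9]=O)OC`, has two consecutive double bonds running from C4 through C9 to the oxygen. C4 bears two methoxy groups, each attached through its oxygen, and carries no hydrogen. C9 has only two neighbours, C4 and that oxygen. The alkyne, `[CH:5]#[C:2]C`, has three carbons. C2 bears the methyl group and C5 bears the one hydrogen, so the two ends of the triple bond are distinct, and the drawing pairs them in one particular way. The carbon with the two methoxy groups goes to the carbon with the methyl group, and the carbon with the oxygen goes to the carbon with the hydrogen.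

What is new in `CO[C:4]1(OC)[C:9](=O)[CH:5]=[C:2]1C` is a four-membered ring made of carbon alone. C4 is now a saturated ring carbon that holds both methoxy groups, C9 is a ring ketone carbon, and C5 and C2 form the ring double bond, with the hydrogen and the methyl group still in place.

Electronic energies in the gas phase, barriers from the separated molecules; both levels on geometries from B3LYP-D3(BJ)/def2-SVP. The barrier of this step: 6.7 kcal/mol at B3LYP-D3(BJ)/def2-SVP; 13.0 kcal/mol at ωB97M-V/def2-TZVP; the move, +6.3 kcal/mol. The 70 steps of its class computed alike show +6.7 kcal/mol in the median for that change, eight of ten between +5.8 kcal/mol and +8.1 kcal/mol: this step lies inside that span. In eight of ten or more of these steps the class's median, added to the barrier at B3LYP-D3(BJ)/def2-SVP, gave the barrier at ωB97M-V/def2-TZVP to within 1.4 kcal/mol: on a next step of the class computed alike allow for that much. For this step the sum is 13.4 kcal/mol and the barrier at ωB97M-V/def2-TZVP 13.0 kcal/mol: 0.4 kcal/mol apart, within the allowance; without the median added the miss is 6.3 kcal/mol; this step is one of the 70 steps counted.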